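`CC(=O)Oc1cccc(-[n:4]2[n:9][c:8](C)[o:2][c:5]2=O)c1`

The bonds at stake are C8-O2 and N4-C5, and both can be read off the drawn reaction: `CC(=O)Oc1cccc(-[n:4]2[n:9][c:8](C)[o:2][c:5]2=O)c1>>CC(=O)Oc1cccc([N-:4][N+:9]#[C:8]C)c1.O=[C:5]=[O:2]`.

As drawn, from left to right, this step is a loss of carbon dioxide from a 1,3,4-oxadiazol-2(3H)-one to a nitrile imine.

What is the reactant? It is built round a five-membered ring. The ring members run N4, N9, C8, O2, C5 and back to N4, and C5 carries a carbonyl oxygen outside the ring. The drawing of the reactant holds no formal charge.

What sits at the reacting atoms? N4 bears a benzene ring, on which an acetoxy group stands meta to N4. C8 bears a methyl group.

Which bonds are gone? C8-O2 breaks and N4-C5 breaks. These are two bonds of the ring, and their loss cuts it into two fragments: C5 and O2 stand in one, and C8, N9 and N4 in the other.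

Which bonds are new on the product side? Between atoms that were apart, none forms. C5-O2 rises to a double bond, and C8-N9 rises to a triple bond.

What are the two products? One is carbon dioxide, in which C5 carries O2 and the former carbonyl oxygen. The other is an open chain running from C8 through N9 to N4. Its drawing puts a formal positive charge on N9 and a formal negative charge on N4.

In this class one molecule becomes two; the geometries, the harmonic frequencies and the energies all come from one level, B3LYP-D3(BJ)/def2-SVP in the gas phase; both reaction energies are taken between the separate, relaxed molecules of the two sides, the reactant side's energy being taken off the product side's; free energies are for ideal gases at 298.15 K, each species at 1 atm. In electronic energy the reaction energy is 43.5 kcal/mol, in free energy 27.5 kcal/mol: this step's correction comes to -16.0 kcal/mol. By itself the entropy term is -13.5 kcal/mol: each of the two products has translation and rotation of its own, where the one reactant had a single share; the rest of the correction, -2.5 kcal/mol, is zero-point energy and thermal enthalpy. For the 8,144 computed steps of whatever class in which one molecule becomes two, the largest with 24 non-hydrogen atoms, -15.1 kcal/mol is the median correction, and from -17.1 kcal/mol to -13.3 kcal/mol lie four in five; without a class to go by, the estimate is the electronic reaction energy less 15.1 kcal/mol, give or take 2.0 kcal/mol. That margin comes from the steps counted, most of which lose a small molecule, and does not hold for every class: many steps that split a molecule take off about 18 kcal/mol. Counting this class alone, 111 steps give a median correction of -16.4 kcal/mol, four in five between -16.9 kcal/mol and -15.7 kcal/mol; the step told here stands inside that range. Knowing the class sharpens the estimate: take 16.4 kcal/mol off the electronic reaction energy of a further step to reach the one in free energy, margin 0.7 kcal/mol, that range's farthest reach from its median; both margins are on the correction between the two kinds of energy, neither on the level's own error. The coarser rule, worked on this step, gives 28.4 kcal/mol where the calculation has 27.5 kcal/mol: 0.9 kcal/mol apart, inside the coarser rule's margin of 2.0 kcal/mol. By the class's median, 43.5 kcal/mol less 16.4 kcal/mol, the estimate for this step is 27.1 kcal/mol: a gap of 0.4 kcal/mol to the computed 27.5 kcal/mol, inside the class's margin of 0.7 kcal/mol; here the class's rule comes nearer.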